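What sits on the reacting atoms of `C[C@H:8]1[CH:4]=[C:7](c2ccco2)[CH2:6][C:1](=O)[O:2]1>>C/[CH:8]=[CH:4]/[C:7](c1ccco1)=[CH2:6].O=[C:1]=[O:2]`? The ring of the reactant is a lactone of six atoms, five carbons and one oxygen. C1 is the carbonyl carbon, bonded to the ring oxygen O2 and to the methylene carbon C6. O2 joins C1 to C8. C8 carries a methyl group and one hydrogen, and it is the stereocentre of the reactant. C4 carries one hydrogen and stands in the ring double bond with C7. C7 carries the furan ring, joined through the furan carbon next to the furan oxygen. C6 carries two hydrogens and links C7 to C1.

Which bonds can open this ring and release a small molecule? The two atoms that flank the double bond are C8 and C6. C8 holds a single bond to O2, and C6 holds a single bond to C1. C6-C1 and C8-O2 break, and this frees C1 with O2 and the carbonyl oxygen as carbon dioxide. The chain C8, C4, C7, C6 stays behind.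

How do the remaining bonds answer to that? O2-C1 rises to a double bond, which gives the second carbon-oxygen double bond of carbon dioxide. C6-C7 rises to a double bond, and C4-C8 rises to a double bond. C7-C4 drops to a single bond. Every bond of the ring changes in the same step.

What does the organic product look like? It is a diene. C6 is its methylene end, C7 keeps the furan ring, and C8 keeps the methyl group. The double bond C4-C8 is drawn trans, and the stereocentre at C8 is gone. No bond of the furan ring changes.

How high is the barrier to this ring opening?

No structure was relaxed in a solvent: each number there rests on single points at the gas-phase geometries and is set against the gas phase; energies are electronic, at B3LYP-D3(BJ)/def2-SVP, the barrier counted from the minimum at the reactant end of the path; 0.5 kcal/mol or less counts as about the same.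

For this ring opening the calculation finds a barrier of 31.8 kcal/mol in the gas phase.

The conductor-like model lowers the barrier by 4.9 kcal/mol in acetonitrile and lowers it by 2.5 kcal/mol in toluene.

SMD lowers the barrier by 3.7 kcal/mol in acetonitrile and lowers it by 1.6 kcal/mol in toluene.

The two continuum models part most for acetonitrile: SMD gives a barrier 1.2 kcal/mol higher than the conductor-like model.

Charges are IAO charges.

The labelled atoms are the ring atoms of the lactone as drawn, C1, O2, C8, C4, C7 and C6, and at them C6-C1 and C8-O2 break, C6-C7, C4-C8 and O2-C1 rise to double bonds, and C7-C4 drops to a single bond.

Signs aside, the labelled atoms bear 0.19 e more charge at the transition state than at the reactant end of the path.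

Take 100 steps computed alike whose labelled atoms bear over 0.10 e more charge, signs aside, at the transition state: acetonitrile in the conductor-like model lowers the barrier in 64 of them, leaves it about the same in 20 and raises it in 16; this step is among the 64 with the lower barrier; in SMD acetonitrile lowers this step's barrier.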